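`C=CC[N+:4](=[CH2:7])[O-:1].C/[CH:3]=[CH:5]/[N+](=O)[O-]`

Look at the ring of five atoms in which everything happens: O1, N4 and C7 from one partner, C5 and C3 from the other. The first partner is `C=CC[N+:4](=[CH2:7])[O-:1]`. Its N4 carries an allyl group, a formal positive charge, a double bond to the methylene carbon C7 and a single bond to the negatively charged O1. The second partner is `C/[CH:3]=[CH:5]/[N+](=O)[O-]`. Here C3 bears the methyl group, C5 bears the nitro group, and a double bond joins them. The product is `C=CC[N:4]1[CH2:7][C@H:5]([N+](=O)[O-])[C@@H:3](C)[O:1]1`, a saturated five-membered ring with the methyl and nitro groups on neighbouring carbons.

Which bonds must change? Read them off the drawings. C7-C5 forms, and O1-C3 forms. C7-N4 drops to a single bond, and C5-C3 drops to a single bond. The arrangement at the saddle point is endo.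

What is open, then? You can put three questions. How do the two new bonds stand at points along the way? Where on the path does the transition state lie? How high is the barrier?

You need two conventions to read what comes. On the bonds, bond orders are Wiberg bond orders in the IAO basis and charges are IAO charges. On the energies, unless something else is named, an energy here is an electronic energy at B3LYP-D3(BJ)/def2-SVP in the gas phase, and a barrier is counted from the complex of the two partners.

Now walk the path from the reactant end, and keep your eye on the two gaps across which the partners meet, carbon to carbon and oxygen to carbon. In the calculation, at 27% of the stretch of the path in which the bonds change the electronic energy at B3LYP-D3(BJ)/def2-SVP in the gas phase is 6.9 kcal/mol above the complex of the two partners, with C7-C5 at 2.51 Å (bond order 0.12), O1-C3 at 2.16 Å (0.22).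

Where is the top? The computed path says that the transition state lies at 51% of the stretch of the path in which the bonds change. How is that position to be classed? Judged by how far the bond changes have come, the transition state is central. Does the path pause anywhere on its way? The path has a single stage.

What about each new bond by itself? You can ask where on the path each one passes the midpoint of its own change. For the carbon-carbon bond, C7-C5 reaches half of its change at 62% of the stretch of the path in which the bonds change. For the oxygen-carbon bond, O1-C3 reaches half of its change at 54% of that stretch.

Step past the top now and look at the same two contacts again on the product side. There, at 74% of the stretch of the path in which the bonds change the electronic energy at B3LYP-D3(BJ)/def2-SVP in the gas phase is 3.2 kcal/mol above the complex of the two partners, with C7-C5 at 1.93 Å (bond order 0.66), O1-C3 at 1.70 Å (0.73).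

That leaves the height of the saddle point. The path's own level yields a 10.7 kcal/mol barrier in electronic energy above the complex of the two partners at B3LYP-D3(BJ)/def2-SVP in the gas phase. A second energy on the same geometries comes out as a 12.4 kcal/mol barrier in electronic energy above the complex of the two partners at ωB97M-V/def2-TZVP//B3LYP-D3(BJ)/def2-SVP in the gas phase.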